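`CC(C)(C)[N+:1](=[CH2:9])[O-:5].CC(=O)O[CH:8]=[CH2:2]`

Start with five atoms, the ring in which the bonds change: N1, O5 and C9 in one molecule, C2 and C8 in the other. The reaction as drawn is `CC(C)(C)[N+:1](=[CH2:9])[O-:5].CC(=O)O[CH:8]=[CH2:2]>>CC(=O)O[C@H:8]1[O:5][N:1](C(C)(C)C)[CH2:9][CH2:2]1`. Read the drawing atom by atom and take none of it on trust. In `CC(C)(C)[N+:1](=[CH2:9])[O-:5]`, N1 carries a tert-butyl group, a double bond to C9 and a single bond to O5, with a formal plus on N1 and a formal minus on O5. In `CC(=O)O[CH:8]=[CH2:2]`, C8 carries the acetoxy group and a double bond to C2, a methylene end. Nothing in either molecule joins C9 to C2 or O5 to C8. In `CC(=O)O[C@H:8]1[O:5][N:1](C(C)(C)C)[CH2:9][CH2:2]1`, those links exist. Two bonds form, C9-C2 and O5-C8. C9-N1 drops to a single bond, and so does C2-C8. N1-O5 is drawn single on both sides. N1 still bears the tert-butyl group, C8 still bears the acetoxy group, and the formal charges are gone from N1 and O5. The step drawn here, read from left to right, is a 1,3-dipolar cycloaddition of a nitrone to an alkene. The transition state in the calculation is endo, with the acetoxy group as the reference group.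

Every number needs its terms stated: energies are given in electronic energy at B3LYP-D3(BJ)/def2-SVP in the gas phase and a barrier is counted from the complex of the two partners, unless something else is named. For the bonds, the bond orders are of Wiberg's kind, in the IAO basis and the charges are IAO charges. The atoms to watch are C9 and C2, then O5 and C8. How far apart do they stand near the start of the stretch in which the bonds change? 4% of the way along the stretch of the path in which the bonds change, the electronic energy at B3LYP-D3(BJ)/def2-SVP in the gas phase lies 7.8 kcal/mol above the complex of the two partners; C9-C2 measures 2.79 Å (bond order 0.05), O5-C8 measures 2.56 Å (0.06).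

Where does the transition state lie? The transition state lies at 49% of the stretch of the path in which the bonds change. And how high does it stand? The calculation gives the step a 17.7 kcal/mol barrier in electronic energy above the complex of the two partners at B3LYP-D3(BJ)/def2-SVP in the gas phase. Beside it stands a 21.2 kcal/mol barrier in electronic energy above the complex of the two partners at ωB97M-V/def2-TZVP//B3LYP-D3(BJ)/def2-SVP in the gas phase. How far have the bond changes come at the transition state? Judged by how far the bond changes have come at the transition state, 38% on average (under 40% early, over 60% late), the transition state is early; the per cent of the stretch says where it lies on the way, which is another measure. Along the path the bonds change in one stage. What, then, do C9-C2 and O5-C8 themselves measure at the transition state? 49% of the way along the stretch of the path in which the bonds change, the electronic energy at B3LYP-D3(BJ)/def2-SVP in the gas phase lies 17.7 kcal/mol above the complex of the two partners; C9-C2 measures 2.15 Å (bond order 0.42), O5-C8 measures 2.13 Å (0.32). The point at 49% of that stretch is not the path's end: its energy stands 41.2 kcal/mol above the minimum at the product end of the path. For the step as a whole, the calculation finds a reaction energy of -23.5 kcal/mol in electronic energy between the minima at the two ends of the path at B3LYP-D3(BJ)/def2-SVP in the gas phase.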